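How high is the barrier in `C[CH-:1]/[NH+:4]=[N:2]/O.[CH4:3]>>C[CH:1]([NH:4][NH:2]O)[CH3:3]`, and what does its transition state look like?

On first sight of the structures, the forecaster thought of a concerted insertion of a dipole into an unactivated carbon-hydrogen bond of methane. Let us read the drawing slowly. Partner A is `C[CH-:1]/[NH+:4]=[N:2]/O`, which bears C1, N2 and N4, and partner B is `[CH4:3]`, which bears C3 and H3. C1 carries a methyl group and the formal negative charge, and it is joined to N4, which carries the formal positive charge. N4 is double-bonded to N2, and N2 bears a hydroxyl group. Partner B offers carbon-hydrogen bonds and nothing else. Across the arrow, C1-C3 forms and N2-H3 forms, and C3-H3 breaks. In the product, C1 holds both methyl carbons and N2 holds the former H3.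

The forecaster pictured C1 moving toward C3 with H3 sliding from C3 onto N2. The forecaster judged this motion to be costly. It reasoned that the strong carbon-hydrogen bond of methane would have no polarization to help either end of the dipole. It argued that H3 would have to travel a long distance to a nitrogen that should be weakly basic. The forecaster thought the dipole would lose its conjugation as the reaction went on. It judged that no group in either partner would offer meaningful compensation. The forecaster concluded that these costs would add up, and it guessed one figure for the barrier above the complex of the two partners.

For the geometry, the forecaster expected C1-C3 to be still long and C3-H3 to be already stretched at the transition state, because hydrogen is light and should move first. It guessed a length for each of these two bonds. The forecaster expected a central transition state, because a strong carbon-carbon bond would form as a strong carbon-hydrogen bond and the conjugation would be lost.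

Now to the calculation. On the overall course of the reaction, the path has a single stage. The saddle point carries a single imaginary frequency of 1311i cm-1. Inside that mode, of the stretching of the three forming and breaking bonds in the imaginary mode, C3-H3 makes up 55%, and of the stretching of the three forming and breaking bonds in the imaginary mode, N2-H3 makes up 45%. For the new carbon-carbon bond, of the stretching of the three forming and breaking bonds in the imaginary mode, C1-C3 makes up 1%.

Next come the lengths themselves. The optimised structure has C1-C3 at 2.38 Å at the transition state, and the path ends with C1-C3 at 1.54 Å at the product end of the path. The blind forecast of 2.30 Å for C1-C3 at the transition state was 0.08 Å too short, which counts as a hit. For the bond that breaks, the path starts from C3-H3 at 1.10 Å at the reactant end of the path and reaches C3-H3 at 1.45 Å at the transition state. The forecast of 1.40 Å for C3-H3 was 0.05 Å too short, which counts as a hit. The new partner of the hydrogen shows N2-H3 at 1.25 Å, with N2-H3 at 1.02 Å at the product end of the path as its final value.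

What about the electrons? Charges are IAO charges and bond orders are Wiberg bond orders in the IAO basis, at B3LYP-D3(BJ)/def2-SVP. Between the partners, partner A has given up 0.06 e of charge at the transition state, and partner B has taken up 0.06 e of charge at the transition state. At the carbon of partner A, the path runs from a charge of -0.15 e on C1 at the reactant end of the path to a charge of -0.01 e on C1 at the transition state. Turning to how far each bond has travelled, C1-C3 stands at 36% of its change in bond order, N2-H3 stands at 57% of its change in bond order and C3-H3 stands at 57% of its change in bond order. The bond order of C1-C3 at the transition state, 0.36, is smaller than that of N2-H3, 0.52. The three forming and breaking bonds have made 50% of their change in bond order on average at the transition state. The blind forecast that the transition state would be central holds: the transition state is central.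

That brings us to the energy, which is where your question began. Unless something else is named, an energy here is an electronic energy at ωB97M-V/def2-TZVP on geometries from B3LYP-D3(BJ)/def2-SVP in the gas phase, and a barrier is counted from the complex of the two partners. For the step as a whole, the calculation gives a -27.4 kcal/mol reaction energy in electronic energy between the minima at the two ends of the path at ωB97M-V/def2-TZVP//B3LYP-D3(BJ)/def2-SVP in the gas phase. The cost of reaching the saddle point splits into distortion and interaction. The electronic distortion energy of partner A at B3LYP-D3(BJ)/def2-SVP in the gas phase, 26.7 kcal/mol, is smaller than that of partner B, 39.3 kcal/mol. Once distorted, the partners meet with an electronic interaction energy of -24.5 kcal/mol between the two distorted partners at the transition state at B3LYP-D3(BJ)/def2-SVP in the gas phase. The 26.7 kcal/mol of electronic energy to distort partner A, the 39.3 kcal/mol of electronic energy to distort partner B and the electronic interaction energy of -24.5 kcal/mol between them add up to the barrier of 41.5 kcal/mol in electronic energy above the separated molecules at B3LYP-D3(BJ)/def2-SVP in the gas phase. For the height you asked about, the calculation arrives at a barrier in electronic energy above the complex of the two partners at ωB97M-V/def2-TZVP//B3LYP-D3(BJ)/def2-SVP in the gas phase that comes to 44.8 kcal/mol. The blind forecast of 39.0 kcal/mol for the barrier in electronic energy above the complex of the two partners at ωB97M-V/def2-TZVP//B3LYP-D3(BJ)/def2-SVP in the gas phase was 5.8 kcal/mol too low.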